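`O=C1CC[N+:8](=[CH2:3])[N-:2]1.COC(=O)[CH:6]=[CH2:5]>>COC(=O)[C@@H:6]1[N:2]2C(=O)CC[N:8]2[CH2:3][CH2:5]1`

`O=C1CC[N+:8](=[CH2:3])[N-:2]1.CC(=O)O[CH:6]=[CH2:5]>>CC(=O)O[C@@H:6]1[N:2]2C(=O)CC[N:8]2[CH2:3][CH2:5]1`

The two reactions drawn here belong to one class: read from left to right, each is a 1,3-dipolar cycloaddition of an azomethine imine to an alkene.

Shared by the methoxycarbonyl member and the acetoxy member: the azomethine imine, untouched from one to the other. Its skeleton is a single five-membered ring holding a carbonyl carbon, two methylene carbons and two adjacent nitrogens, with one further methylene carbon outside the ring. Note the charges as drawn: N8 is positive and carries the double bond to the outer carbon C3, while N2 is negative and sits next to the ring carbonyl. So the dipole runs C3, N8, N2. The alkene partner has C5, an unsubstituted methylene end, double-bonded to C6. Bond changes, for both members: C3-C5 forms and N2-C6 forms, so two bonds form. In the same step, C3-N8 drops to a single bond and C5-C6 drops to a single bond. The one change sits on C6, an atom that gains a new bond: the methoxycarbonyl member has its methoxycarbonyl group there, joined through the carbonyl carbon, and the acetoxy member has its acetoxy group there, joined through oxygen. Each product has two five-membered rings sharing the nitrogen-nitrogen bond and no formal charges; the new ring carries the varied group.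

At 1.0 kcal/mol or less a gap counts as too close to call; electronic energy and the gas phase apply to every barrier here; no structure is optimised anew for either level: the geometries are those of B3LYP-D3(BJ)/def2-SVP; both members' barriers are counted from the separated molecules. The members are compared by their exo transition states, and the endo ones are left out.

At M06-2X/def2-TZVP, the methoxycarbonyl member has a barrier of 6.0 kcal/mol and the acetoxy member one of 10.1 kcal/mol; the gap is 4.1 kcal/mol, and the lower barrier is the methoxycarbonyl member's.

At ωB97M-V/def2-TZVP one finds a barrier of 5.2 kcal/mol for the methoxycarbonyl member and of 9.3 kcal/mol for the acetoxy member, a gap of 4.1 kcal/mol with the methoxycarbonyl member as the lower.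

The change from M06-2X/def2-TZVP to ωB97M-V/def2-TZVP moves the methoxycarbonyl member's barrier by -0.8 kcal/mol and the acetoxy member's by -0.8 kcal/mol: taken as the acetoxy member's barrier less the methoxycarbonyl member's, the gap is +4.1 kcal/mol before the change and after, the same to the tenth.

Among 242 counted pairs that 267 reactions of the class form, barriers move by 0.7 kcal/mol in the median, gaps by 0.2 kcal/mol, each taken without its sign; in eight of ten pairs the gap moves by 0.4 kcal/mol at most; where the gap is called at M06-2X/def2-TZVP, in 189 pairs, the order holds at ωB97M-V/def2-TZVP in 182, turns in none and is too close to call in 7; the class's count takes in this pair too.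

Should a further pair of this class come up, the gap at ωB97M-V/def2-TZVP is estimated as the gap at M06-2X/def2-TZVP, plus or minus 0.4 kcal/mol in eight cases of ten; the barriers themselves move at least twice as far: 0.7 kcal/mol in the median against 0.2 kcal/mol; what is counted is what the change of level does to a pair's gap, not the error of either level.

This pair's own move of the gap, 0.0 kcal/mol, lies within the 0.4 kcal/mol that covers eight cases of ten; the pair's order holds: the methoxycarbonyl member has the lower barrier at M06-2X/def2-TZVP and at ωB97M-V/def2-TZVP.

How often such an estimate holds was counted on some computed cases of the class; for further cases it may hold less often.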